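Begin with what is actually drawn. One molecule is `C=C/[CH:6]=[N+:8](\C)[CH2-:9]`: C6 carries a vinyl group and is double-bonded to N8, N8 carries a methyl group and a formal positive charge, and C9 is a bare methylene end with a formal negative charge. The other is `CC[C:3]#[CH:7]`: C3 carries an ethyl group, C7 carries a hydrogen, and a triple bond joins the two. One reacting end of each molecule bears a carbon group and the other does not.

What has to be known next is which end meets which. There are two orientations, and each has a name. On the path named substituted carbon at unsubstituted carbon, drawn as `C=C/[CH:6]=[N+:8](\C)[CH2-:9].CC[C:3]#[CH:7]>>C=C[C@H:6]1[N:8](C)[CH2:9][C:3](CC)=[CH:7]1`, C6-C7 forms and C9-C3 forms. On the path named substituted carbon at substituted carbon, drawn as `C=C/[CH:6]=[N+:8](\C)[CH2-:9].CC[C:3]#[CH:7]>>C=C[C@@H:6]1[N:8](C)[CH2:9][CH:7]=[C:3]1CC`, C6-C3 forms and C9-C7 forms. On either path C6-N8 drops to a single bond. Each product holds a ring of five atoms, with a double bond between C3 and C7. C3, with its ethyl group, ends bonded to C9 in `C=C[C@@H:6]1[CH:7]=[C:3](CC)[CH2:9][N:8]1C` and to C6 in `C=C[C@H]1C(CC)=CCN1C`.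

Which of the two has the lower barrier, and what can be argued from the structures alone? The forecaster reasoned that the vinyl group on C6 would spread the occupied orbital into the side chain, and that C9 would lead the bond formation. The forecaster expected the ethyl group on C3 to push the accepting orbital toward C7, probably mistakenly, since an alkyl group usually pushes the occupied orbital, not the accepting one, toward the far carbon. On the forecaster's premise, the matching would pair C9 with C7. The forecaster judged this bias to be small. The forecaster argued that pairing C6 with C3 would make the ethyl group bend toward the vinyl group at one forming bond. The other pairing should keep the two groups at opposite ends of the ring. The forecaster expected that the substituted carbon at unsubstituted carbon path would have the lower barrier.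

The level here is ωB97M-V/def2-TZVP//B3LYP-D3(BJ)/def2-SVP in the gas phase and the kind of energy electronic energy, save where another is named; a barrier is measured from the separated molecules. The blind forecast that the substituted carbon at unsubstituted carbon path would have the lower barrier does not hold: the barrier in electronic energy above the separated molecules at ωB97M-V/def2-TZVP//B3LYP-D3(BJ)/def2-SVP in the gas phase on the substituted carbon at substituted carbon path, 1.1 kcal/mol, and that on the substituted carbon at unsubstituted carbon path, 1.4 kcal/mol, are about the same.

What, then, do the two saddle points look like? The charges are IAO charges and the bond orders are of Wiberg's kind, in the IAO basis, at B3LYP-D3(BJ)/def2-SVP. Each transition state has its reacting atoms in a ring of five atoms. In the calculation, C9-C3 at the transition state of the substituted carbon at unsubstituted carbon path, 2.39 Å, is shorter than C6-C7, 2.46 Å. Is one of those two bonds ahead of the other? At the transition state of the substituted carbon at unsubstituted carbon path, C9-C3 and C6-C7 are about equally far along. The other orientation brings its own pair of distances: C6-C3 at the transition state of the substituted carbon at substituted carbon path, 2.59 Å, is longer than C9-C7, 2.35 Å. How far has either path come at that point? The transition state is early in both paths.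

Do the atoms carry different charges at these saddle points? The two paths are about the same in the charge on C6 and the charge on C9, all at the transition state. C3 and C7 need their own check. The computed structure has a charge of -0.06 e on C3 at the transition state of the substituted carbon at substituted carbon path and a charge of -0.27 e on C7. The other orientation comes to a charge of -0.06 e on C3 at the transition state of the substituted carbon at unsubstituted carbon path and a charge of -0.27 e on C7.

Could the two products tell the paths apart? The reaction energy in electronic energy between the separate, relaxed molecules of the two sides at ωB97M-V/def2-TZVP//B3LYP-D3(BJ)/def2-SVP in the gas phase on the substituted carbon at substituted carbon path, -83.2 kcal/mol, and that on the substituted carbon at unsubstituted carbon path, -82.8 kcal/mol, are about the same.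

How far apart, as a single figure, do the two barriers lie? The barrier in electronic energy above the separated molecules at ωB97M-V/def2-TZVP//B3LYP-D3(BJ)/def2-SVP in the gas phase of the substituted carbon at unsubstituted carbon path and that of the substituted carbon at substituted carbon path lie 0.3 kcal/mol apart, which counts as about the same. Can a name be put on either path? The substituted carbon at substituted carbon path and the substituted carbon at unsubstituted carbon path lie too close to name a winner. One check remains, on a second set of barriers: the barrier in electronic energy above the separated molecules at B3LYP-D3(BJ)/def2-SVP in the gas phase on the substituted carbon at substituted carbon path, -1.2 kcal/mol, and that on the substituted carbon at unsubstituted carbon path, -0.4 kcal/mol, are about the same.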